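In the reaction `COC(=O)c1ccc([C@@H:8]2[CH:3]=[CH:4][CH2:6]2)cc1>>COC(=O)c1ccc(/[CH:8]=[CH:3]/[CH:4]=[CH2:6])cc1`, a benzene ring stands on C8 of the reactant, and the carbon para to that attachment carries a methyl ester group. As drawn, from left to right, this step is an electrocyclic ring opening of a cyclobutene. The four-membered ring of the reactant consists of C8, C3, C4 and C6. C8 is its one substituted atom: it bears the aryl group and one hydrogen, and it is drawn as a stereocentre. It is a benzylic carbon, and its two ring neighbours are C3 and C6. C3 and C4 each bear one hydrogen and share the double bond of the ring. C6 is a methylene carbon with two hydrogens, bonded to C4 and C8. The ester group is bonded to none of these four atoms; its carbonyl carbon and C8 stand on opposite carbons of the benzene ring. Between the two structures four bonds change, all of them among the labelled atoms. C8-C6 breaks, and the four-membered ring is gone. C8-C3 rises to a double bond. C4-C6 rises to a double bond. C3-C4 drops to a single bond. Every hydrogen stays on its carbon, and the benzene ring and the ester group are drawn alike on both sides. The product is an open-chain diene with a terminal methylene group at C6 and the aryl group at the other end of the chain. The new double bond at C8 is drawn trans, with the aryl group on C8 and C4 on C3. In this class one molecule passes through the saddle point; level, geometries and harmonic frequencies: B3LYP-D3(BJ)/def2-SVP, gas phase; both barriers count from the reactant at its lowest located minimum. Zero-point energy is what a molecule's vibrations keep at absolute zero; a barrier takes in its change from starting point to saddle point. 27.5 kcal/mol in electronic energy, 25.8 kcal/mol with zero-point energy: a correction of -1.7 kcal/mol. 208 reactions of the class are counted: their median correction is -1.8 kcal/mol, and four of five run from -2.1 kcal/mol to -1.6 kcal/mol. Taking 1.8 kcal/mol off the electronic barrier of each of these reactions gave the one with zero-point energy to within 0.3 kcal/mol in at least four cases in five: the margin to keep. For this reaction the median correction gives 25.7 kcal/mol, the computed barrier 25.8 kcal/mol: a gap of 0.1 kcal/mol, inside the margin.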